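In `CC(C)C[C:1]1=[C:3](C#N)[C@@H:7]2O[C@H:8]1[CH:6]=[CH:5]2>>CC(C)C[c:1]1[c:3](C#N)[cH:7]o[cH:8]1.[CH:5]#[CH:6]` the bonds that have to be broken are C7-C5 and C8-C6, and no bond joins two atoms that were unbonded on the left. The step drawn here, read from left to right, is a retro-Diels-Alder loss of an alkyne from a 7-oxanorbornadiene to a furan. The reactant is a bicycle with C7 and C8 as its bridgehead carbons, each bearing one hydrogen. Three bridges span them: the oxygen, the pair C3 and C1, and the pair C5 and C6. C1 and C3 are joined by a double bond; C1 carries an isobutyl group and C3 a cyano group. C5 and C6 are joined by a second double bond, and each of these two carbons bears one hydrogen. Two molecules stand on the product side. The larger of them, `CC(C)C[c:1]1[cH:8]o[cH:7][c:3]1C#N`, is a furan, a five-membered ring of one oxygen and four carbons. Its oxygen is bonded to C7 and C8. In this ring C7-C3 rises to a double bond and C1-C8 rises to a double bond, while C3-C1 drops to a single bond. The other product is acetylene, `[CH:5]#[CH:6]`, built from C5 and C6 with one hydrogen on each, and C6-C5 rises to a triple bond. The geometries come from B3LYP-D3(BJ)/def2-SVP and stay the same at both levels; all energies are electronic energies in the gas phase; by reaction energy is meant the difference between the separate, relaxed molecules of the two sides. For this step the calculation gives a reaction energy of 14.9 kcal/mol at M06-2X/def2-TZVP and of 18.7 kcal/mol at ωB97M-V/def2-TZVP, a shift of +3.8 kcal/mol. Within the class, over 242 counted steps, the median shift is +4.5 kcal/mol, with eight of ten between +3.7 kcal/mol and +5.5 kcal/mol; this step is among those counted and lies inside that span. For a further step in this class, the reaction energy at ωB97M-V/def2-TZVP is estimated as the one at M06-2X/def2-TZVP plus 4.5 kcal/mol, usually to within 1.0 kcal/mol (how far that span reaches from its median); what the margin covers is the shift's spread among the counted steps, not the error of either level. Applied to this step, the rule turns 14.9 kcal/mol into 19.4 kcal/mol (plus 4.5 kcal/mol), against 18.7 kcal/mol at ωB97M-V/def2-TZVP, 0.7 kcal/mol away, inside the margin.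

How often such an estimate holds was counted on some computed cases of the class; for further cases it may hold less often.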